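`[H]/N=[C:8](/N)[O:5]/[C:4](N)=[CH:2]\N`

Amino groups stand on all three carbons that take part in this step, and O5 links two of them, C8 and C4, in the reactant: `[H]/N=[C:8](/N)[O:5]/[C:4](N)=[CH:2]\N>>[H]/N=[C:8](/N)[C@@H:2](N)[C:4](N)=[O:5]`. The bonds that change in this step: a carbon-carbon bond forms, a carbon-oxygen bond breaks, a carbon-oxygen single bond becomes a double bond and a carbon-carbon double bond becomes a single bond; the members of its class, steps that start from one molecule, drawn from a public data set and recomputed here, share this pattern. For the class it counts which bonds change and which of them share an atom, nothing else in the molecule; no member has more than 10 non-hydrogen atoms. The reactant is one open-chain molecule with no ring as drawn. C8 carries an imino group and an amino group besides O5, which leaves it with bonds to heteroatoms alone. C4 carries an amino group besides O5 and stands in a carbon-carbon double bond to C2, which carries an amino group and one hydrogen. The chain of reacting atoms runs C8, O5, C4, C2, with C8 and C2 at its two ends. C8-C2 forms between those two ends, and C8-O5 breaks. C4-O5 rises to a double bond, and C4-C2 drops to a single bond. At the saddle point these atoms form a ring of four atoms. The product has a new carbon-carbon link between C8 and C2: C2 now bears C8, C4, an amino group and one hydrogen and is drawn as a stereocentre, while O5 is a carbonyl oxygen on C4, bound to no other atom. Both barriers are electronic energies in the gas phase, counted from the minimum at the reactant end of the path, on geometries from B3LYP-D3(BJ)/def2-SVP. From B3LYP-D3(BJ)/def2-SVP to ωB97M-V/def2-TZVP this step's barrier goes from 49.9 kcal/mol to 54.5 kcal/mol: by +4.6 kcal/mol. The 82 steps of its class computed alike show +1.4 kcal/mol in the median for that change, eight of ten between -0.2 kcal/mol and +2.8 kcal/mol: this step lies over the upper end of that span. A median move of +1.4 kcal/mol is less than the scatter around it: the allowance counts for more than the median; what carries over to a next step computed alike is the barrier at B3LYP-D3(BJ)/def2-SVP plus the class's median, with an allowance of 1.6 kcal/mol, as an estimate of the barrier at ωB97M-V/def2-TZVP: eight of ten or more of the counted steps lay inside. Taken as it is, this step's barrier at B3LYP-D3(BJ)/def2-SVP misses the one at ωB97M-V/def2-TZVP by 4.6 kcal/mol; the class's median added gives a sum of 51.3 kcal/mol, 3.2 kcal/mol away: outside the allowance. The 82 steps counted include this step.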